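In `CN(C)c1ccc([C:3]#[C:9][CH2:1][O:4][S:5]C)cc1>>CN(C)c1ccc([C:3]([S@:5](C)=[O:4])=[C:9]=[CH2:1])cc1`, the bond to be made is C3-S5 and the bond to be broken is C1-O4. The step drawn here, read from left to right, is a [2,3]-sigmatropic rearrangement of a propargylic sulfenate to an allenyl sulfoxide.

The reactant `C[S:5][O:4][CH2:1][C:9]#[C:3]c1ccc(N(C)C)cc1` has its reacting atoms in one open chain. A methyl group sits on S5, S5 is joined to O4 by a single bond, O4 is joined to the methylene carbon C1, C1 is joined to C9, and C9 is tied to C3 by a triple bond. C1 bears two hydrogens and C9 bears none. C3 carries a benzene ring, and a dimethylamino group stands at the para position of that ring. The chain from C3 to S5 runs through C9, C1 and O4, which puts three atoms between the two ends of the bond to be made.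

In the product `[CH2:1]=[C:9]=[C:3](c1ccc(N(C)C)cc1)[S@:5](C)=[O:4]`, C3-S5 is the new bond and O4 has lost its link to C1. O4-S5 rises to a double bond, C9-C1 rises to a double bond, and C3-C9 drops from a triple to a double bond. C3, C9 and C1 now make up an allene, with C1 as its methylene end. C3 bears the benzene ring and S5, and S5 bears the methyl group, O4 and C3, with one configuration drawn at sulfur. The dimethylamino group is the same on both sides of the arrow. At the saddle point, the reacting atoms C3, C9, C1, O4 and S5 form a ring of five atoms.

Both barriers are electronic energies in the gas phase, counted from the reactant at its lowest located minimum, on geometries from B3LYP-D3(BJ)/def2-SVP. This step's barrier is 26.1 kcal/mol at B3LYP/def2-SVP and 22.4 kcal/mol at B3LYP-D3(BJ)/def2-SVP: it moves by -3.7 kcal/mol. The class's own record, 65 steps computed alike: a median move of -2.3 kcal/mol, eight of ten from -4.0 kcal/mol to -0.8 kcal/mol: this step lies inside that span. The barrier at B3LYP/def2-SVP with the class's median added came within 1.7 kcal/mol of the barrier at B3LYP-D3(BJ)/def2-SVP in eight of ten or more of these steps: allow for as much on a next step of the class. For this step too the sum came within the allowance: 23.8 kcal/mol, 1.4 kcal/mol from its barrier at B3LYP-D3(BJ)/def2-SVP; with nothing added the two barriers lie 3.7 kcal/mol apart; this step is itself among the 65 steps counted.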